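`CC(=O)[N-:2][N+:7](C)=[CH2:6].CCO[C:4]#[CH:8]`

Student: How high is the barrier when these two molecules close a ring, and what does the transition state look like?

Tutor: Let us begin with what a forecaster thought on seeing only the drawn structures. The forecaster pictured a single step in which the three-atom unit of one molecule adds across the triple bond of the other. The forecaster reasoned that the ethoxy group on C4 pushes electron density toward C8. It reasoned that the acetyl group on N2 draws the negative charge toward the carbonyl oxygen, so that N2 would be a weakened nucleophile. To the forecaster, C6 next to the positively charged nitrogen was the electrophilic end. The forecaster concluded that the pairing asked about joins like end with like end, and that the help from charge transfer would therefore be missing. It expected a raised barrier on that account, with the cost of bringing two molecules together counted on top. For the geometry, the forecaster argued that the carbon-carbon contact should be the shorter of the two, since it thought C6 the strongest electrophilic centre. The forecaster judged that neither contact would be advanced and that the alkyne would not yet be bent, and it expected a central transition state.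

Now to the names, read off the drawings: partner A is `[CH2:6]=[N+:7](C)[N-:2]C(C)=O`, which bears N2, C6 and N7, and partner B is `[CH:8]#[C:4]OCC`, which bears C4 and C8. The whole change is `CC(=O)[N-:2][N+:7](C)=[CH2:6].CCO[C:4]#[CH:8]>>CCO[C:4]1=[CH:8][N:2](C(C)=O)[N:7](C)[CH2:6]1`. In it C6-C4 forms and N2-C8 forms, so a five-membered ring closes, with the acetyl group still on N2 and the methyl group still on N7.

Geometry comes next, starting with the carbon-carbon contact. The optimised saddle point has a C6-C4 distance of 2.22 Å at the transition state. On that contact, the forecast of 2.18 Å for C6-C4 was 0.04 Å too short, which counts as a hit. The nitrogen end of partner A meets the terminal carbon of partner B, and there the structure shows an N2-C8 distance of 2.39 Å. The forecast of 2.45 Å for N2-C8 was 0.06 Å too long, which counts as a hit. For scale, the finished ring has a C6-C4 distance of 1.51 Å at the product end of the path and an N2-C8 distance of 1.41 Å.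

How much bonding stands behind these distances? A convention is needed here: bond orders are Wiberg bond orders in the IAO basis and charges are IAO charges, at B3LYP-D3(BJ)/def2-SVP. At the saddle point one finds C6-C4 with a bond order of 0.28 at the transition state and N2-C8 with a bond order of 0.22. The two forming bonds have made 23% of their change in bond order on average. As to where the saddle point lies along the path, the blind forecast that the transition state would be central does not hold: this is an early transition state.

What does it cost to reach this geometry? Before any energy, the convention: the level is ωB97M-V/def2-TZVP//B3LYP-D3(BJ)/def2-SVP in the gas phase and the energies are given in free energy (harmonic, 1 atm), unless something else is named; a barrier is counted from the separated molecules. Splitting the electronic climb into its parts, the 12.2 kcal/mol of electronic energy to distort partner A, the 8.6 kcal/mol of electronic energy to distort partner B and the electronic interaction energy of -12.4 kcal/mol between them add up to the barrier of 8.4 kcal/mol in electronic energy above the separated molecules at B3LYP-D3(BJ)/def2-SVP in the gas phase. The other side of the path lies at a -52.3 kcal/mol reaction energy in free energy (harmonic, 1 atm) between the separate, relaxed molecules of the two sides at ωB97M-V/def2-TZVP//B3LYP-D3(BJ)/def2-SVP in the gas phase. Your first question, the height of the climb, is answered by a barrier in free energy (harmonic, 1 atm) above the separated molecules at ωB97M-V/def2-TZVP//B3LYP-D3(BJ)/def2-SVP in the gas phase that comes to 26.6 kcal/mol. Against that number, the blind forecast of 24.5 kcal/mol for the barrier in free energy (harmonic, 1 atm) above the separated molecules at ωB97M-V/def2-TZVP//B3LYP-D3(BJ)/def2-SVP in the gas phase was 2.1 kcal/mol too low.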